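`N#CC[C:3]1=[C:6](C(F)(F)F)[CH2:1][O:5][C:4](=O)[CH2:9]1>>N#CC[C:3]([C:6](C(F)(F)F)=[CH2:1])=[CH2:9].O=[C:4]=[O:5]`

`O=[C:4]1[CH2:9][C:3](c2ccc(F)cc2)=[C:6](C(F)(F)F)[CH2:1][O:5]1>>O=[C:4]=[O:5].Fc1ccc([C:3](=[CH2:9])[C:6](C(F)(F)F)=[CH2:1])cc1`

The two reactions drawn here belong to one class: read from left to right, each is a retro-hetero-Diels-Alder loss of carbon dioxide from a 3,6-dihydro-2-pyranone to a diene.

The one change between the two drawings is the group on C3: the cyanomethyl member carries a methylene joined to a cyano group there, and the 4-fluorophenyl member carries a benzene ring with fluorine para to the point of attachment. The rest of the two reactants is identical. Each reactant is a cyclic ester with a ring of six atoms, and that ring holds one carbon-carbon double bond. Going round the ring, C4 is the carbonyl carbon, bonded to the ring oxygen O5 and to the methylene C9. C9 is bonded to C3, and C3 is double-bonded to C6, which bears a trifluoromethyl group. C6 is bonded to the methylene C1, and C1 is bonded to O5.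

In both members two bonds break, C9-C4 and C1-O5, and the ring comes apart into two molecules. C3-C6 drops to a single bond. C9-C3 rises to a double bond, and C6-C1 rises to a double bond as well. O5-C4 also rises to a double bond. C3 stays bonded to the same three neighbours, and one of them, C9, is an end of the breaking bond C9-C4. The changed group therefore sits next to an atom of a breaking bond. The products are carbon dioxide, made of C4 and its two oxygens, and a diene with C9 and C1 as its methylene ends, the changed group on C3 and the trifluoromethyl group on C6.

The zero of both barriers is the reactant at its lowest located minimum; the energies at both levels rest on the geometries optimised at B3LYP-D3(BJ)/def2-SVP; all barriers here are electronic energies in the gas phase; a gap is called only where it is larger than 1.0 kcal/mol.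

At B3LYP-D3(BJ)/def2-SVP, the cyanomethyl member has a barrier of 40.3 kcal/mol and the 4-fluorophenyl member one of 37.7 kcal/mol: the 4-fluorophenyl member has the lower barrier, by 2.6 kcal/mol.

The cyanomethyl member's barrier stands at 45.6 kcal/mol and the 4-fluorophenyl member's at 43.7 kcal/mol at ωB97M-V/def2-TZVP: the 4-fluorophenyl member has the lower barrier, by 1.9 kcal/mol.

From B3LYP-D3(BJ)/def2-SVP to ωB97M-V/def2-TZVP the cyanomethyl member's barrier moves by +5.3 kcal/mol and the 4-fluorophenyl member's by +6.0 kcal/mol; the gap, the 4-fluorophenyl member's barrier less the cyanomethyl member's, goes from -2.6 kcal/mol to -1.9 kcal/mol: a move of 0.7 kcal/mol.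

Over 387 counted pairs, made of 306 reactions of this class, a barrier's move has a median size of 5.7 kcal/mol, a gap's move one of 0.6 kcal/mol, and eight of ten gaps move by no more than 1.3 kcal/mol; where the gap is called at B3LYP-D3(BJ)/def2-SVP, in 267 pairs, the order holds at ωB97M-V/def2-TZVP in 226, turns in none and is too close to call in 41; this pair is one of those counted.

When a further pair of the class is taken up, the gap at ωB97M-V/def2-TZVP is usually found within 1.3 kcal/mol of the gap at B3LYP-D3(BJ)/def2-SVP; the barriers themselves move at least twice as far: 5.7 kcal/mol in the median against 0.6 kcal/mol; how true either level is lies outside these numbers.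

Here the gap moves by 0.7 kcal/mol, which is within the allowance of 1.3 kcal/mol; the pair's order holds: the 4-fluorophenyl member has the lower barrier at B3LYP-D3(BJ)/def2-SVP and at ωB97M-V/def2-TZVP.

How often such an estimate holds was counted on some computed cases of the class; for further cases it may hold less often.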